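In `CC[S@:2](=O)CC#N.C1CC1[C:9](=[O:6])[O:3][OH:5]>>CC[S:2](=O)(CC#N)=[O:5].C1CC1[C:9]([OH:6])=[O:3]`, S2-O5 and H5-O6 have to form, while O5-H5 and O5-O3 have to break. O5 passes from the peroxy group of the acid to S2, and H5 passes to O6. On the acid side, O3-C9 rises to a double bond and C9-O6 drops to a single bond. The three-membered ring and the cyano group stand apart from these changes as drawn. The step drawn here, read from left to right, is an oxidation of a sulfoxide to a sulfone by a peracid. The barrier is computed for the neutral sulfoxide and the neutral peracid in the gas phase, so it gives no rate, and this step alone does not show how a sulfoxide compares with its sulfide.

How high is the saddle point of this step? That question needs a kind of energy, a starting point, a level and a medium before it has an answer. Unless something else is named, barriers are counted from the separated molecules and given in electronic energy, in the gas phase, at ωB97M-V/def2-TZVP//B3LYP-D3(BJ)/def2-SVP. The calculation assigns the step a 19.9 kcal/mol barrier in electronic energy above the separated molecules at ωB97M-V/def2-TZVP//B3LYP-D3(BJ)/def2-SVP in the gas phase.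

What becomes of this value once the zero-point vibrations enter? The same saddle point carries a 19.6 kcal/mol barrier in electronic energy with zero-point energy above the separated molecules at ωB97M-V/def2-TZVP//B3LYP-D3(BJ)/def2-SVP in the gas phase. Enthalpy comes next, with a 19.7 kcal/mol barrier in enthalpy above the separated molecules at ωB97M-V/def2-TZVP//B3LYP-D3(BJ)/def2-SVP in the gas phase.

Where does the free energy place it? The free energy of activation is the difference in Gibbs energy between the saddle point and its starting state at a stated temperature and standard state. For this step the computed value is a 30.8 kcal/mol barrier in free energy (harmonic, 1 atm) above the separated molecules at ωB97M-V/def2-TZVP//B3LYP-D3(BJ)/def2-SVP in the gas phase.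

How much depends on the handling of the low vibrations? The alternative handling gives a 32.5 kcal/mol barrier in free energy (low modes after Grimme, 1 atm) above the separated molecules at ωB97M-V/def2-TZVP//B3LYP-D3(BJ)/def2-SVP in the gas phase.

And the standard state? Two values belong to this question: a 28.9 kcal/mol barrier in free energy (harmonic, 1 M) above the separated molecules at ωB97M-V/def2-TZVP//B3LYP-D3(BJ)/def2-SVP in the gas phase, and a 30.6 kcal/mol barrier in free energy (low modes after Grimme, 1 M) above the separated molecules at ωB97M-V/def2-TZVP//B3LYP-D3(BJ)/def2-SVP in the gas phase.

From where is the climb counted? Every value so far starts at the two molecules far apart. The partners also form a complex, and this minimum at the reactant end of the path offers a second starting point. Against it, the saddle point carries a 23.9 kcal/mol barrier in electronic energy above the complex of the two partners at ωB97M-V/def2-TZVP//B3LYP-D3(BJ)/def2-SVP in the gas phase. The same starting point gives a 24.2 kcal/mol barrier in free energy (harmonic, 1 atm) above the complex of the two partners at ωB97M-V/def2-TZVP//B3LYP-D3(BJ)/def2-SVP in the gas phase, and also a 23.8 kcal/mol barrier in free energy (low modes after Grimme, 1 atm) above the complex of the two partners at ωB97M-V/def2-TZVP//B3LYP-D3(BJ)/def2-SVP in the gas phase.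

How far apart do the two starting points lie at the level of the geometries? The comparison there is a separate one. Counted from the complex of the two partners the barrier in electronic energy at B3LYP-D3(BJ)/def2-SVP in the gas phase is 6.5 kcal/mol higher than counted from the separated molecules. One caution: in a basis of this size each partner borrows the other's basis functions once the two are close, which lowers the complex and the transition state by a few kcal/mol against the separated molecules (basis-set superposition).

Where does the step lead? The path ends at the sulfone and the carboxylic acid. The step shows a reaction energy that comes to -63.4 kcal/mol in electronic energy between the minima at the two ends of the path at B3LYP-D3(BJ)/def2-SVP in the gas phase. The path has a reaction energy that comes to -76.9 kcal/mol in electronic energy between the minima at the two ends of the path at ωB97M-V/def2-TZVP//B3LYP-D3(BJ)/def2-SVP in the gas phase.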